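`N#Cc1cccc([C:4]2=[CH:7][CH2:5][S:1][CH:2]=[CH:9]2)c1`

The six-membered ring of the reactant carries one substituent, a meta-cyanophenyl group on C4, as drawn in `N#Cc1cccc([C:4]2=[CH:7][CH2:5][S:1][CH:2]=[CH:9]2)c1>>N#Cc1cccc(/[C:4]([CH:7]=[CH2:5])=[CH:9]/[CH:2]=[S:1])c1`. The step drawn here, read from left to right, is a six-electron ring opening of a 2H-thiopyran, in which the bond from sulfur to the saturated ring carbon breaks, to an open-chain thiocarbonyl compound with a cis middle double bond. The ring runs from S1 through C2, C9, C4, C7 and C5 back to S1. S1 bears no substituent, and its two ring bonds go to C2 and C5. C5 is the methylene carbon, bonded to S1 and C7. C2, C9 and C7 each carry one hydrogen. The ring holds two carbon-carbon double bonds, C9-C2 and C7-C4, linked by the single bond C4-C9. S1-C5 breaks. S1-C2 rises to a double bond, and C9-C2 drops to a single bond. C4-C9 rises to a double bond, and C7-C4 drops to a single bond. C5-C7 rises to a double bond. In the open chain, S1 is now a terminal thiocarbonyl sulfur on C2, C5 is a terminal methylene carbon, and C4 bears a vinyl branch made up of C7 and C5 beside its aryl group. The geometries come from B3LYP-D3(BJ)/def2-SVP; the barriers, electronic energies in the gas phase, count from the reactant at its lowest located minimum. At M06-2X/def2-TZVP this step's barrier is 30.2 kcal/mol, at ωB97M-V/def2-TZVP 31.2 kcal/mol: a move by +1.0 kcal/mol. In its class 290 steps are computed alike, median move +1.2 kcal/mol; eight of ten moves range from +0.8 kcal/mol to +1.4 kcal/mol: this step lies inside that span. For a next step of this class computed alike, add the class's median to its barrier at M06-2X/def2-TZVP and allow 0.4 kcal/mol either way for the barrier at ωB97M-V/def2-TZVP: it held in eight of ten or more of these steps. This step's own barriers, 30.2 kcal/mol at M06-2X/def2-TZVP and 31.2 kcal/mol at ωB97M-V/def2-TZVP, differ by 1.0 kcal/mol; counting the median in, the sum is 31.4 kcal/mol, the distance 0.2 kcal/mol: within the allowance. The 290 steps counted include this step.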